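As a synthetic chemist I start with what can be drawn, so take the reactant end of the path: two small molecules, each with a triple bond in it. One is `CC(=O)[C:6]#[N+:2][O-:7]`. Here C6 carries an acetyl group and is joined by a triple bond to N2; N2 bears a formal positive charge and is joined to O7, which bears a formal negative charge. The other is `CN(C)C(=O)[C:4]#[N:1]`. Here C4 carries a dimethylamide group and is joined by a triple bond to N1. The right-hand side of the step is `CC(=O)[c:6]1[n:2][o:7][c:4](C(=O)N(C)C)[n:1]1`. As drawn, from left to right, this step is a 1,3-dipolar cycloaddition of a nitrile oxide to a nitrile.

Comparing the two sides tells us which bonds have to change. Two bonds form: C6-N1 and O7-C4. The product holds a ring of five atoms, running C6, N2, O7, C4, N1 and back to C6. The acetyl group stays on C6 and the dimethylamide group stays on C4. The two methyl groups on the amide nitrogen are drawn the same on both sides. C6-N2 and N1-C4 are drawn as triple bonds on the left and as ring bonds on the right, and N2-O7 stands in the ring as well.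

For someone planning this step, the drawing gives the atoms that must meet and stops there. What it leaves open is the route, and for that we need the calculation. For what comes now, barriers are counted from the complex of the two partners; unless something else is named they are given in electronic energy, in the gas phase, at B3LYP-D3(BJ)/def2-SVP. Likewise, the charges are IAO charges and the bond orders are of Wiberg's kind, in the IAO basis.

The atoms to watch are C6 and N1 on one side, O7 and C4 on the other. 2% into the stretch of the path in which the bonds change, the electronic energy at B3LYP-D3(BJ)/def2-SVP in the gas phase stands at 9.8 kcal/mol above the complex of the two partners; C6-N1 is 2.33 Å long (bond order 0.09), O7-C4 is 2.60 Å long (0.05).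

Where does the transition state lie? The transition state comes at 31% of the stretch of the path in which the bonds change. The climb to it comes out as a 16.1 kcal/mol barrier in electronic energy above the complex of the two partners at B3LYP-D3(BJ)/def2-SVP in the gas phase. Alongside it stands an 18.8 kcal/mol barrier in electronic energy above the complex of the two partners at ωB97M-V/def2-TZVP//B3LYP-D3(BJ)/def2-SVP in the gas phase.

How far have the bond changes come there? Judged by how far the bond changes have come at the transition state, 23% on average (under 40% early, over 60% late), the transition state is early; the per cent of the stretch says where it lies on the way, which is another measure.

Do C6-N1 and O7-C4 form together, or one after the other? Along the path O7-C4 lags behind C6-N1. Where on the stretch does each of them reach half of its change? C6-N1 reaches half of its change at 45% of the stretch of the path in which the bonds change, and O7-C4 reaches half of its change at 70% of that stretch. The path runs in one stage.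

Back to C6, N1, O7 and C4 once more. 96% into the stretch of the path in which the bonds change, the electronic energy at B3LYP-D3(BJ)/def2-SVP in the gas phase stands at 32.5 kcal/mol below the complex of the two partners; C6-N1 is 1.41 Å long (bond order 1.17), O7-C4 is 1.49 Å long (0.99). At 96% of that stretch the path is not yet at its end: the energy there lies 9.0 kcal/mol above the minimum at the product end of the path. The step has a reaction energy in electronic energy between the minima at the two ends of the path at B3LYP-D3(BJ)/def2-SVP in the gas phase that comes to -41.5 kcal/mol.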